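`CC[C:6](C)=[C:1]=O.CC(C)[CH:8]=[C:4]=O`

The bonds to make are C6-C4 and C1-C8, in this reaction: `CC[C:6](C)=[C:1]=O.CC(C)[CH:8]=[C:4]=O>>CC[C@:6]1(C)[C:1](=O)[C@H:8](C(C)C)[C:4]1=O`. As drawn, from left to right, this step is a [2+2] cycloaddition of two ketenes to a cyclobutane-1,3-dione. One ketene, `CC[C:6](C)=[C:1]=O`, carries an ethyl group and a methyl group on C6, and C6 is double-bonded to C1, the carbon that holds the oxygen. The other ketene, `CC(C)[CH:8]=[C:4]=O`, carries an isopropyl group and one hydrogen on C8, and C8 is double-bonded to C4, which holds the oxygen of that molecule. In C6-C4, C6 is the substituted end of one ketene and C4 the carbonyl carbon of the other; in C1-C8 those roles are swapped. C6-C1 drops to a single bond, and C8-C4 drops to a single bond. What is new in the product, `CC[C@:6]1(C)[C:1](=O)[C@H:8](C(C)C)[C:4]1=O`, is a four-membered ring of carbon atoms, in which C1 and C4 are now ketone carbons. C6 is now a quaternary stereocentre and C8 a tertiary one. Both barriers are electronic energies in the gas phase, counted from the separated molecules, on geometries from B3LYP-D3(BJ)/def2-SVP. Between B3LYP/def2-SVP and B3LYP-D3(BJ)/def2-SVP this step's barrier moves by -7.0 kcal/mol: from 18.6 kcal/mol to 11.6 kcal/mol. Computed alike, 51 steps of its class show a median move of -6.7 kcal/mol; the middle eight tenths reach from -7.9 kcal/mol to -5.1 kcal/mol: this step lies inside that span. For a next step computed alike expect the barrier at B3LYP-D3(BJ)/def2-SVP within 1.6 kcal/mol of its barrier at B3LYP/def2-SVP plus the class's median: of the steps counted, eight of ten or more bear that out. The bare distance between this step's two barriers is 7.0 kcal/mol; the sum comes to 11.9 kcal/mol with the median, 0.3 kcal/mol away: within the allowance. This step is itself among the 51 steps counted.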